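Student: I have one barrier for this fragmentation; how much does that number move when the level of theory changes?

Let us begin with the molecule, `[H]/N=N/[C:5](=[N:7]\[H])[N:8](N)[C:1](C)=[CH2:3]`. N8 is the centre of it. It bears an amino group, the carbon C5 and the alkene carbon C1. C1 also holds a methyl group and is doubly bonded to the methylene carbon C3, where H3 sits. C5 carries a diazenyl group and is doubly bonded to the imine nitrogen N7, which has one hydrogen of its own.

The products are propyne, `C[C:1]#[CH:3]`, and `[H]/N=N/[C:5]([NH2:7])=[N:8]\N`. Reading one side against the other gives the changes. N8-C1 breaks, and this frees the three-carbon fragment. C3-H3 breaks and N7-H3 forms, so the hydrogen passes from the methylene end to the imine nitrogen. C1-C3 rises to a triple bond. N8-C5 rises to a double bond, and C5-N7 drops to a single bond. At the saddle point the reacting atoms H3, C3, C1, N8, C5 and N7 form a ring of six atoms.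

Now the open questions. How high is the climb to this saddle point? What does each of the other levels give on the same optimised structures? By how much does each one move the barrier?

A convention comes before any energy: the level is B3LYP-D3(BJ)/def2-SVP in the gas phase and the energies are given in electronic energy, unless something else is named; a barrier is counted from the minimum at the reactant end of the path.

For the climb itself, on the geometries optimised at B3LYP-D3(BJ)/def2-SVP, the saddle point's and those of the minima on both sides, the barrier in electronic energy above the minimum at the reactant end of the path in the gas phase comes to 54.6 kcal/mol at B3LYP-D3(BJ)/def2-SVP, 54.3 kcal/mol at B3LYP/def2-SVP, 61.1 kcal/mol at M06-2X/def2-TZVP and 61.3 kcal/mol at ωB97M-V/def2-TZVP.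

The energy of the products' end against the reactant's end is a separate matter. At the geometry's own level the calculation gives a reaction energy in electronic energy between the minima at the two ends of the path at B3LYP-D3(BJ)/def2-SVP in the gas phase that comes to 24.9 kcal/mol. Leaving the dispersion term out, it gives a reaction energy in electronic energy between the minima at the two ends of the path at B3LYP/def2-SVP//B3LYP-D3(BJ)/def2-SVP in the gas phase that comes to 22.3 kcal/mol. Next the calculation gives a reaction energy in electronic energy between the minima at the two ends of the path at M06-2X/def2-TZVP//B3LYP-D3(BJ)/def2-SVP in the gas phase that comes to 24.3 kcal/mol. The fourth value is a reaction energy in electronic energy between the minima at the two ends of the path at ωB97M-V/def2-TZVP//B3LYP-D3(BJ)/def2-SVP in the gas phase that comes to 25.2 kcal/mol.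

Then the shifts of the barrier, in the same order of levels. To start, set against B3LYP-D3(BJ)/def2-SVP, B3LYP/def2-SVP//B3LYP-D3(BJ)/def2-SVP moves the barrier, counted from the minimum at the reactant end of the path, by 0.3 kcal/mol, which counts as about the same, both in electronic energy in the gas phase. Next, set against B3LYP-D3(BJ)/def2-SVP, M06-2X/def2-TZVP//B3LYP-D3(BJ)/def2-SVP raises the barrier, counted from the minimum at the reactant end of the path, by 6.5 kcal/mol, both in electronic energy in the gas phase. Finally, set against B3LYP-D3(BJ)/def2-SVP, ωB97M-V/def2-TZVP//B3LYP-D3(BJ)/def2-SVP raises the barrier, counted from the minimum at the reactant end of the path, by 6.7 kcal/mol, both in electronic energy in the gas phase.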